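The question is which bonds change when this ketone gives the diene and carbon monoxide, and what barrier belongs to the step. Drawn with its labels, the step is `COc1ccc([C:9]2=[CH:8][CH2:7][C:2](=[O:6])[CH2:1]2)cc1>>COc1ccc([C:9]([CH:8]=[CH2:7])=[CH2:1])cc1.[C-:2]#[O+:6]`. The step drawn here, read from left to right, is a cheletropic loss of carbon monoxide from a cyclic ketone to a diene. The reacting carbonyl carbon C2 carries O6 and has a methylene group on each side, C1 and C7. The reactant is a five-membered ring of carbon atoms. C1 is bonded to C9, which bears a para-methoxyphenyl group and is joined by the ring double bond to C8. C8 carries one hydrogen and is bonded to C7. Two bonds break, C7-C2 and C1-C2. C2 leaves with O6 as carbon monoxide, and C2-O6 rises to a triple bond. As drawn, carbon monoxide carries a formal negative charge on C2 and a formal positive charge on O6. C7-C8 rises to a double bond, C9-C1 rises to a double bond, and C8-C9 drops to a single bond. The diene has C1 and C7 as its methylene ends and C8 and C9 as its inner carbons. A barrier is counted from the reactant at its lowest located minimum; one level serves throughout, B3LYP-D3(BJ)/def2-SVP, and the energies are electronic; every structure stays as optimised in the gas phase; a solvent model changes the energy alone. For this step a barrier of 55.3 kcal/mol in the gas phase stands beside one of 57.6 kcal/mol in a conductor-like polarizable continuum model of acetonitrile: a change of +2.3 kcal/mol. In the class as counted, 453 steps, the same change of medium shifts the barrier by +1.9 kcal/mol in the median, and by +1.0 kcal/mol to +2.4 kcal/mol in eight of ten; this step is one of the counted; it lies within that span. As for a further step of this class, the barrier in the conductor-like model of acetonitrile is estimated as the one in the gas phase plus 1.9 kcal/mol; the margin that goes with the estimate is 0.9 kcal/mol, the farthest that the span runs from its median; what the margin covers is the shift's spread among the counted steps, not a model's error. For the step at hand, 55.3 kcal/mol plus 1.9 kcal/mol gives 57.2 kcal/mol; the calculation in the conductor-like model of acetonitrile gives 57.6 kcal/mol, a distance of 0.4 kcal/mol, inside the margin; the barrier in the gas phase, left as it is, lies 2.3 kcal/mol from the value computed in the conductor-like model of acetonitrile.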